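Student: In `C=[C:6](/[CH:1]=[CH:7]\C)[CH:2](N)[OH:3]>>N[CH:2]=[O:3].C=[C:6]=[CH:1][CH2:7]C`, what happens along the way from the hemiaminal to formamide and the allene, and how high is the climb?

Start with what stands on the reacting atoms in `C=[C:6](/[CH:1]=[CH:7]\C)[CH:2](N)[OH:3]`. C2 carries an amino group, the hydroxyl oxygen O3 and a hydrogen, and it is joined to C6. C6 has a methylene group attached by a double bond and is also joined to C1. C1 is doubly bonded to C7, and C7 bears a methyl group. H3 is the hydroxyl hydrogen on O3. The products are `N[CH:2]=[O:3]` and `C=[C:6]=[CH:1][CH2:7]C`. To get there, C7-H3 forms, while O3-H3 breaks and C2-C6 breaks. C2-O3 rises to a double bond, C6-C1 rises to a double bond, and C1-C7 drops to a single bond. The reacting atoms O3, H3, C7, C1, C6 and C2 form a ring of six atoms at the transition state.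

What would one expect from the drawing alone? A forecaster reasoned that the nitrogen lone pair on C2 should support the growing carbonyl group and ease the cleavage of the carbon-carbon bond. It reasoned that the cumulated product and the lost conjugation of the diene should work against this. The forecaster expected a barrier somewhat under that of a plain homoallylic alcohol undergoing the same kind of fragmentation. On the sequence, the forecaster thought that the hydrogen transfer would run ahead, and that the heavy-atom bond would lengthen mostly near and past the saddle point. So C7-H3 was expected to change before C2-C6. The forecaster argued that a favourable reaction energy and a demanding heavy-atom cleavage should pull in opposite directions, so that the transition state would be central. It pictured a single saddle with no intermediate, so the path should run in one stage.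

Now walk the path. Two conventions are needed: energies are given in electronic energy at B3LYP-D3(BJ)/def2-SVP in the gas phase, unless something else is named, and a barrier is counted from the minimum at the reactant end of the path. Also, bond orders are Wiberg bond orders in the IAO basis and charges are IAO charges.

Look at the three bonds that form or break, on the way up: at 25% of the stretch of the path in which the bonds change the electronic energy at B3LYP-D3(BJ)/def2-SVP in the gas phase is 22.5 kcal/mol above the minimum at the reactant end of the path, with C7-H3 at 1.80 Å (bond order 0.08), O3-H3 at 0.98 Å (0.77), C2-C6 at 1.85 Å (0.77).

Where is the top of the path? In the calculation, the transition state lies at 59% of the stretch of the path in which the bonds change. The climb to it comes out as a 40.6 kcal/mol barrier in electronic energy above the minimum at the reactant end of the path at B3LYP-D3(BJ)/def2-SVP in the gas phase. A single-point energy on the same geometry gives a 49.4 kcal/mol barrier in electronic energy above the minimum at the reactant end of the path at ωB97M-V/def2-TZVP//B3LYP-D3(BJ)/def2-SVP in the gas phase. On the height, the blind forecast of 32.0 kcal/mol for the barrier in electronic energy above the minimum at the reactant end of the path at B3LYP-D3(BJ)/def2-SVP in the gas phase came out 8.6 kcal/mol too low.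

The blind forecast that the transition state would be central holds: judged by how far the bond changes have come, the transition state is central.

Next look at where H3 sits and how far apart C2 and C6 stand on the product side: at 77% of the stretch of the path in which the bonds change the electronic energy at B3LYP-D3(BJ)/def2-SVP in the gas phase is 28.5 kcal/mol above the minimum at the reactant end of the path, with C7-H3 at 1.12 Å (bond order 0.76), O3-H3 at 1.58 Å (0.12), C2-C6 at 2.29 Å (0.14).

Do the bonds change one after the other? Each has its own midpoint: C2-C6 reaches half of its change at 53% of the stretch of the path in which the bonds change, O3-H3 reaches half of its change at 60% of that stretch, and C7-H3 reaches half of its change at 62% of that stretch. As to the sequence, the blind forecast that C7-H3 would change before C2-C6 along the path has the numbers leaning against it: they put C2-C6 ahead, though not by enough on every measure for a firm call.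

That leaves the overall shape of the path, where the forecast that the path would run in one stage holds: along the path the bonds change in one stage.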